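In `c1csc([C:8]#[N+:2][O-:4])c1.CO/[CH:5]=[CH:3]/C#N>>CO[C@H:5]1[O:4][N:2]=[C:8](c2cccs2)[C@@H:3]1C#N`, C8 carries a thiophene ring and is bonded to N2, which in turn bears O4; as drawn, N2 has a formal positive charge and O4 a formal negative one. In the other molecule, a double bond joins C5, which carries a methoxy group, to C3, which carries a cyano group. Each of these two carbons also has one hydrogen. Comparing the two sides of the arrow, two bonds form, C8-C3 and O4-C5, and C3-C5 drops to a single bond. C8-N2 is drawn triple on the left and double on the right. The product contains a ring of five atoms: C5, O4, N2, C8 and C3. As drawn, from left to right, this step is a 1,3-dipolar cycloaddition of a nitrile oxide to an alkene.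

The saddle point and the minima on both sides were optimised at B3LYP-D3(BJ)/def2-SVP, and at the saddle point the reacting atoms form a ring of five atoms. Every other level named below is a single point on those geometries. How high is the barrier to making C8-C3 and O4-C5, and how far does the number differ from level to level? The level is B3LYP-D3(BJ)/def2-SVP in the gas phase, the energies are given in electronic energy and a barrier is counted from the separated molecules, unless something else is named. The calculation arrives at a barrier of 7.7 kcal/mol at B3LYP-D3(BJ)/def2-SVP in the gas phase, in electronic energy, above the separated molecules. For the step as a whole, it yields a -38.4 kcal/mol reaction energy at B3LYP-D3(BJ)/def2-SVP in the gas phase, in electronic energy, between the separate, relaxed molecules of the two sides.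

A change of basis set alone comes next, and this single point yields a barrier of 5.8 kcal/mol at B3LYP-D3(BJ)/6-31G(d)//B3LYP-D3(BJ)/def2-SVP in the gas phase, in electronic energy, above the separated molecules. Set against B3LYP-D3(BJ)/def2-SVP, B3LYP-D3(BJ)/6-31G(d)//B3LYP-D3(BJ)/def2-SVP lowers the barrier, counted from the separated molecules, by 1.9 kcal/mol; both barriers are in electronic energy in the gas phase. The step here carries a -42.2 kcal/mol reaction energy at B3LYP-D3(BJ)/6-31G(d)//B3LYP-D3(BJ)/def2-SVP in the gas phase, in electronic energy, between the separate, relaxed molecules of the two sides.

What happens if the basis set of the optimisation stays and another functional takes over? The answer is a barrier of 11.5 kcal/mol at ωB97X-D/def2-SVP//B3LYP-D3(BJ)/def2-SVP in the gas phase, in electronic energy, above the separated molecules. Set against B3LYP-D3(BJ)/def2-SVP, ωB97X-D/def2-SVP//B3LYP-D3(BJ)/def2-SVP raises the barrier, counted from the separated molecules, by 3.8 kcal/mol; both barriers are in electronic energy in the gas phase. The same single point provides a -45.1 kcal/mol reaction energy at ωB97X-D/def2-SVP//B3LYP-D3(BJ)/def2-SVP in the gas phase, in electronic energy, between the separate, relaxed molecules of the two sides.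

The remaining two levels share a basis set of their own, with a different functional in each. The first of this pair yields a barrier of 10.0 kcal/mol at PBE0-D3(BJ)/def2-TZVP//B3LYP-D3(BJ)/def2-SVP in the gas phase, in electronic energy, above the separated molecules. Set against B3LYP-D3(BJ)/def2-SVP, PBE0-D3(BJ)/def2-TZVP//B3LYP-D3(BJ)/def2-SVP raises the barrier, counted from the separated molecules, by 2.3 kcal/mol; both barriers are in electronic energy in the gas phase. Its value for the whole step is a -42.5 kcal/mol reaction energy at PBE0-D3(BJ)/def2-TZVP//B3LYP-D3(BJ)/def2-SVP in the gas phase, in electronic energy, between the separate, relaxed molecules of the two sides. The second of the pair yields a barrier of 14.9 kcal/mol at M06-2X/def2-TZVP//B3LYP-D3(BJ)/def2-SVP in the gas phase, in electronic energy, above the separated molecules. Set against B3LYP-D3(BJ)/def2-SVP, M06-2X/def2-TZVP//B3LYP-D3(BJ)/def2-SVP raises the barrier, counted from the separated molecules, by 7.2 kcal/mol; both barriers are in electronic energy in the gas phase. For the whole step, this single point provides a -42.7 kcal/mol reaction energy at M06-2X/def2-TZVP//B3LYP-D3(BJ)/def2-SVP in the gas phase, in electronic energy, between the separate, relaxed molecules of the two sides.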